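`C[N-:4][N+:3]#[C:8]C(F)(F)F.COCC[C:7]#[CH:1]`

Five atoms make up the ring in which the bonds change: C8, N3 and N4 from one reactant, C7 and C1 from the other. The step as drawn is `C[N-:4][N+:3]#[C:8]C(F)(F)F.COCC[C:7]#[CH:1]>>COCC[c:7]1[c:8](C(F)(F)F)[n:3][n:4](C)[cH:1]1`. The step drawn here, read from left to right, is a 1,3-dipolar cycloaddition of a nitrile imine to an alkyne.

The nitrile imine `C[N-:4][N+:3]#[C:8]C(F)(F)F` presents the chain C8, N3, N4 at its reacting end. C8 carries the trifluoromethyl group and is joined by a triple bond to N3, which bears the formal positive charge. N3 is joined by a single bond to N4, which bears the formal negative charge and a methyl group. The alkyne `COCC[C:7]#[CH:1]` has its triple bond between C7 and C1. C1 is the terminal carbon with its hydrogen, and C7 carries a two-carbon chain that ends in a methoxy group.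

In the product as drawn, `COCC[c:7]1[c:8](C(F)(F)F)[n:3][n:4](C)[cH:1]1`, the atoms C8, N3, N4, C1 and C7 form a closed ring. C8 is now bonded to C7 and N4 to C1, while C7 stays bonded to C1, C8 to N3 and N3 to N4. The trifluoromethyl group remains on C8, the methyl group on N4 and the chain on C7, and C1 keeps its hydrogen. The drawn product has no formal charges. Two bonds form, C8-C7 and N4-C1.

Unless something else is named, an energy here is an electronic energy at B3LYP-D3(BJ)/def2-SVP in the gas phase and a barrier is counted from the complex of the two partners. By bond order is meant the Wiberg bond order in the IAO basis, by charge the IAO charge.

Where on the path does the transition state lie? The transition state lies at 22% of the stretch of the path in which the bonds change. The atoms to watch at this place are C8 with C7 and N4 with C1: the point at 22% of the stretch of the path in which the bonds change has an electronic energy at B3LYP-D3(BJ)/def2-SVP in the gas phase of 9.8 kcal/mol above the complex of the two partners, with 2.33 Å for C8-C7 (bond order 0.22), 2.46 Å for N4-C1 (0.18).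

How high is the barrier? The calculation gives a 9.8 kcal/mol barrier in electronic energy above the complex of the two partners at B3LYP-D3(BJ)/def2-SVP in the gas phase. Beside it stands a 12.4 kcal/mol barrier in electronic energy above the complex of the two partners at ωB97M-V/def2-TZVP//B3LYP-D3(BJ)/def2-SVP in the gas phase.

How far have the forming bonds come at the transition state? At the transition state the two forming bonds stand, on average, at 16% of their change in bond order; under 40% counts as early and over 60% as late, so it is early; the per cent of the stretch measures something else, the place on the way. The path has a single stage.

The bonds to read then are C8-C7 and N4-C1: the point at 77% of the stretch of the path in which the bonds change has an electronic energy at B3LYP-D3(BJ)/def2-SVP in the gas phase of 49.2 kcal/mol below the complex of the two partners, with 1.59 Å for C8-C7 (bond order 1.05), 1.78 Å for N4-C1 (0.92). At 77% of that stretch the path is not yet at its end: the energy there lies 60.2 kcal/mol above the minimum at the product end of the path. For this step the calculation finds a reaction energy that comes to -109.4 kcal/mol in electronic energy between the minima at the two ends of the path at B3LYP-D3(BJ)/def2-SVP in the gas phase.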